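`C/[N:6]=[N+:3](\C)[N-:5]C(=O)C(F)(F)F.COC(=O)O[CH:9]=[CH2:4]>>COC(=O)O[C@@H:9]1[N:5](C(=O)C(F)(F)F)[N:3](C)[N:6](C)[CH2:4]1`

`C/[N:6]=[N+:3](\C)[N-:5]C(=O)C(F)(F)F.C1CC1[CH:9]=[CH2:4]>>C[N:6]1[N:3](C)[N:5](C(=O)C(F)(F)F)[C@@H:9](C2CC2)[CH2:4]1`

Each of the two reactions drawn here, read from left to right, is a 1,3-dipolar cycloaddition of an azimine to an alkene.

The single change between the two structures is the group on C9 of the alkene. In the methoxycarbonyloxy member, C9 carries a methoxycarbonyloxy group, bound through an oxygen atom, and this alkene is vinyl methyl carbonate. In the cyclopropyl member, C9 carries a three-membered carbon ring, bound through one of its carbons, and this alkene is vinylcyclopropane. In both members the varied group stands directly on an atom that takes a new bond. The other alkene carbon, C4, is a methylene end. The azimine is the same in both members: a chain of three nitrogens, N6, N3 and N5. N6 bears a methyl group and is double-bonded to N3; N3 bears a second methyl group and a formal positive charge; N5 bears a trifluoroacetyl group and a formal negative charge. In both members two bonds form, N6-C4 and N5-C9. C4-C9 drops to a single bond, and N6-N3 drops to a single bond. Each product is a neutral, saturated five-membered ring with the atoms in the order N6, N3, N5, C9, C4, and it keeps both methyl groups and the trifluoroacetyl group. C9, a stereocentre drawn in one configuration, holds the varied group and is bonded to N5 in the ring.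

Either member's barrier starts from the separated molecules; every barrier below is computed at B3LYP-D3(BJ)/def2-SVP in the gas phase; which barrier is the lower is said only for gaps over 1.0 kcal/mol; each structure is optimised at B3LYP-D3(BJ)/def2-SVP, and the harmonic frequencies are computed on it at the same level; the zero-point-corrected energy is the electronic energy plus the zero-point energy of the harmonic vibrations. The members are compared by their exo transition states, and the endo ones are left out.

The methoxycarbonyloxy member's barrier stands at 4.0 kcal/mol and the cyclopropyl member's at 2.4 kcal/mol in electronic energy; between the two lies a gap of 1.6 kcal/mol, the cyclopropyl member being the lower.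

In the zero-point-corrected energy the barrier is 5.2 kcal/mol for the methoxycarbonyloxy member and 4.1 kcal/mol for the cyclopropyl member; the gap is 1.1 kcal/mol, and the lower barrier is the cyclopropyl member's.

The change from electronic energy to the zero-point-corrected energy moves the methoxycarbonyloxy member's barrier by +1.2 kcal/mol and the cyclopropyl member's by +1.7 kcal/mol: the gap (the cyclopropyl member's barrier less the methoxycarbonyloxy member's) goes from -1.6 kcal/mol to -1.1 kcal/mol and so moves by 0.5 kcal/mol.

Among 189 counted pairs that 162 reactions of the class form, by size, the median move is 1.7 kcal/mol for a barrier and 0.2 kcal/mol for a gap, and eight gaps of ten move by 0.4 kcal/mol or less; counted over the 117 pairs whose gap is called in electronic energy: the same order in the zero-point-corrected energy in 112, the other order in none, too close to call in 5; this pair is among those counted.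

When a further pair of the class is taken up, carry the gap over from electronic energy to the zero-point-corrected energy unchanged and allow 0.4 kcal/mol, which covers eight cases of ten; against a gap's 0.2 kcal/mol, a barrier's own median move is 1.7 kcal/mol: twice as much or more; how true the harmonic treatment is lies outside these numbers.

For this pair the gap's move is 0.5 kcal/mol: beyond the 0.4 kcal/mol of eight in ten; the pair's order holds: the cyclopropyl member has the lower barrier in electronic energy and in the zero-point-corrected energy.

How often such an estimate holds was counted on some computed cases of the class; for further cases it may hold less often.

Outside that comparison, on the same geometries, the more reliable ωB97M-V/def2-TZVP gives electronic barriers of 11.9 kcal/mol for the methoxycarbonyloxy member and 11.3 kcal/mol for the cyclopropyl member. By those values the two barriers are too close to rank. With zero-point energy, by the same corrections as above, they become 13.1 kcal/mol for the methoxycarbonyloxy member and 13.0 kcal/mol for the cyclopropyl member, so there the two barriers are too close to rank.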